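`O=[N+]([O-])c1cccc(-[c:9]2[n:3][n:4][n:8](-c3ccccc3)[n:1]2)c1`

I start with what is drawn. The reactant has a five-membered ring of one carbon and four nitrogens. C9 carries an aryl ring, and a nitro group sits meta on that aryl. N8 carries a plain phenyl. N1 lies between C9 and N8, and N3 and N4 form the other link between them. I write the step out: `O=[N+]([O-])c1cccc(-[c:9]2[n:3][n:4][n:8](-c3ccccc3)[n:1]2)c1>>O=[N+]([O-])c1cccc([C:9]#[N+:1][N-:8]c2ccccc2)c1.[N:3]#[N:4]`. As drawn, from left to right, this step is a loss of dinitrogen from a 2,5-disubstituted tetrazole to a nitrile imine.

Which bonds go? Two bonds break: C9-N3 and N8-N4. N3 and N4 leave as dinitrogen. C9, N1 and N8 remain as a chain on the aryl and the phenyl, with a formal plus on N1 and a formal minus on N8.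

What should this cost? The forecaster reasoned that the ring would be stable and that breaking it would cost real energy before dinitrogen paid anything back. The forecaster pictured the phenyl on N8 as easing the growing negative charge. The forecaster expected the nitro group to act inductively and to push the barrier up. For the overall step, the forecaster reasoned that dinitrogen would almost repay the lost ring stability, but that the charge-separated dipole would leave the step uphill.

Now I need the calculation and its convention. The level is ωB97M-V/def2-TZVP//B3LYP-D3(BJ)/def2-SVP in the gas phase and the energies are given in electronic energy, unless something else is named; a barrier is counted from the reactant at its lowest located minimum. The calculation gives a barrier in electronic energy above the reactant at its lowest located minimum at ωB97M-V/def2-TZVP//B3LYP-D3(BJ)/def2-SVP in the gas phase that comes to 48.8 kcal/mol. On the height of this climb, the blind forecast of 39.0 kcal/mol for the barrier in electronic energy above the reactant at its lowest located minimum at ωB97M-V/def2-TZVP//B3LYP-D3(BJ)/def2-SVP in the gas phase lies 9.8 kcal/mol under the calculated value.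

That is the bare electronic number, and I go on one term at a time. Zero-point energy comes next, with a barrier in electronic energy with zero-point energy above the reactant at its lowest located minimum at ωB97M-V/def2-TZVP//B3LYP-D3(BJ)/def2-SVP in the gas phase that comes to 45.0 kcal/mol. Enthalpy brings me to a barrier in enthalpy above the reactant at its lowest located minimum at ωB97M-V/def2-TZVP//B3LYP-D3(BJ)/def2-SVP in the gas phase that comes to 45.7 kcal/mol.

Free energy is the next stop. The free energy of activation is the difference in Gibbs free energy between the saddle point and the reactant. The harmonic treatment yields a barrier in free energy (harmonic, 1 atm) above the reactant at its lowest located minimum at ωB97M-V/def2-TZVP//B3LYP-D3(BJ)/def2-SVP in the gas phase that comes to 43.9 kcal/mol. Now the low modes, where I find a barrier in free energy (low modes after Grimme, 1 atm) above the reactant at its lowest located minimum at ωB97M-V/def2-TZVP//B3LYP-D3(BJ)/def2-SVP in the gas phase that comes to 44.2 kcal/mol.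

One choice remains, the standard state. The harmonic treatment there yields a barrier in free energy (harmonic, 1 M) above the reactant at its lowest located minimum at ωB97M-V/def2-TZVP//B3LYP-D3(BJ)/def2-SVP in the gas phase that comes to 43.9 kcal/mol. The low-mode treatment there yields a barrier in free energy (low modes after Grimme, 1 M) above the reactant at its lowest located minimum at ωB97M-V/def2-TZVP//B3LYP-D3(BJ)/def2-SVP in the gas phase that comes to 44.2 kcal/mol.

Where does the step lead? The path ends at a reaction energy in electronic energy between the minima at the two ends of the path at ωB97M-V/def2-TZVP//B3LYP-D3(BJ)/def2-SVP in the gas phase that comes to 23.1 kcal/mol. The geometry method gives a reaction energy in electronic energy between the minima at the two ends of the path at B3LYP-D3(BJ)/def2-SVP in the gas phase that comes to 19.6 kcal/mol. The products stand at a reaction energy in electronic energy between the separate, relaxed molecules of the two sides at ωB97M-V/def2-TZVP//B3LYP-D3(BJ)/def2-SVP in the gas phase that comes to 25.1 kcal/mol. The blind forecast of 12.0 kcal/mol for the reaction energy in electronic energy between the separate, relaxed molecules of the two sides at ωB97M-V/def2-TZVP//B3LYP-D3(BJ)/def2-SVP in the gas phase lies 13.1 kcal/mol under the calculated value.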